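A student asks: how does the ester carbon get from one ring carbon to its neighbour, and how high is the barrier on that way?

Start with the drawing, and read it atom by atom: `CO[C:5](=O)[C@:8]1(C)[CH:9]=[CH:2][CH:3]=[C:6]1OC>>CO[C:5](=O)[C@H:9]1[C:8](C)=[C:6](OC)[CH:3]=[CH:2]1`. The ring has five carbons. On the left, C8 carries a methyl group and the ester group, whose carbonyl carbon is C5. C8 has two ring neighbours. One is C9, which bears a hydrogen; the other is C6, which bears the methoxy group. C9 is double-bonded to C2, C2 is singly bonded to C3, and C3 is double-bonded to C6. On the right, the ester group stands on C9, which keeps its hydrogen. The methyl group is still on C8, the methoxy group is still on C6, and the ester group still has both of its oxygens.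

Now compare the two sides bond by bond. C5-C9 forms and C5-C8 breaks. In the ring, C8-C6 rises to a double bond, C2-C3 rises to a double bond, C9-C2 drops to a single bond, and C3-C6 drops to a single bond. The step drawn here, read from left to right, is a [1,5]-sigmatropic shift of an acyl group around a cyclopentadiene ring.

Now we can walk along the path, and two conventions come in here. For the energies, unless something else is named, barriers are counted from the minimum at the reactant end of the path and given in electronic energy, in the gas phase, at B3LYP-D3(BJ)/def2-SVP. Bond orders are Wiberg bond orders in the IAO basis and charges are IAO charges.

Keep your eye on C5 and its two ring partners, C8 and C9. The point at 4% of the stretch of the path in which the bonds change has an electronic energy at B3LYP-D3(BJ)/def2-SVP in the gas phase of 11.2 kcal/mol above the minimum at the reactant end of the path, with 2.19 Å for C5-C9 (bond order 0.08), 1.57 Å for C5-C8 (0.87).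

How high is the barrier for C5 on its way from C8 to C9? The calculation finds a barrier that comes to 30.3 kcal/mol in electronic energy above the minimum at the reactant end of the path at B3LYP-D3(BJ)/def2-SVP in the gas phase. Beside it stands a barrier that comes to 33.0 kcal/mol in electronic energy above the minimum at the reactant end of the path at ωB97M-V/def2-TZVP//B3LYP-D3(BJ)/def2-SVP in the gas phase.

Where does the transition state lie? Early or late is judged here by the bond orders: on average the two forming and breaking bonds have come 51% of their way at the transition state (early under 40%, late over 60%), which makes it central; the place on the way, in per cent of the stretch, is a second measure. As for that second measure, 46% of the stretch of the path in which the bonds change lies before the transition state.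

Do C5-C9 and C5-C8 change together or one after the other? Along the path C5-C9 and C5-C8 change together. Follow each of these two bonds on its own along the stretch: C5-C9 reaches half of its change at 45% of the stretch of the path in which the bonds change, and C5-C8 reaches half of its change at 46% of that stretch. Along the path the bonds change in one stage.

Now look at C5 once again, this time at the far side of the stretch, where C9 is its partner. The point at 100% of the stretch of the path in which the bonds change has an electronic energy at B3LYP-D3(BJ)/def2-SVP in the gas phase of 9.8 kcal/mol above the minimum at the reactant end of the path, with 1.55 Å for C5-C9 (bond order 0.89), 2.28 Å for C5-C8 (0.06).

The point at 100% of that stretch is not the path's end: its energy stands 9.1 kcal/mol above the minimum at the product end of the path. The reaction as a whole carries a 0.7 kcal/mol reaction energy in electronic energy between the minima at the two ends of the path at B3LYP-D3(BJ)/def2-SVP in the gas phase.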